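The forecaster saw the two drawn reactants, the drawn product and the list of bonds that change; it saw no computed length, energy or charge. The structures are these: partner A is `Cl[c:7]1[cH:1][cH:8][cH:3]o1`, which bears C1, C3, C7 and C8, and partner B is `N#C/[CH:4]=[CH:6]/C#N`, which bears C4 and C6. Partner A is a five-membered ring with one oxygen atom, and the two carbons next to that oxygen are C7, which bears the chlorine, and C3, which bears a hydrogen. Partner B is an alkene with one cyano group on each of its two carbons. In the product C7-C4 and C3-C6 are new bonds, the oxygen bridges C7 and C3, and C1-C8 rises to a double bond, while C4-C6, C7-C1 and C3-C8 drop to single bonds. The reacting atoms form a ring of six atoms at the transition state.

The forecaster reasoned that the two cyano groups make the alkene a good acceptor and that this should bring the barrier down. It reasoned also that the five-membered ring must give up its cyclic stabilisation, which should keep the step from being very fast. The forecaster thought that the small basis set and the dispersion correction would stabilise the associated pair somewhat. From these opposing influences the forecaster expected a barrier of middling height. The forecaster argued that the two ring termini differ. It thought that the chlorine makes C7 the poorer nucleophilic end and adds bulk there. The unsubstituted C3 was expected to carry the greater weight of the frontier orbital. The C3-C6 contact should therefore be the tighter of the two at the saddle point, and the C7-C4 contact was expected to be clearly more open. The forecaster assumed that the reaction releases only a small amount of energy, so that the transition state should lie neither near the reactants nor near the product.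

The geometry comes before the energies. At the chlorine-bearing end the optimised saddle point has C7-C4 at 2.20 Å at the transition state, and the forecast of 2.45 Å for C7-C4 is 0.25 Å longer than the calculated value. At the other end it has C3-C6 at 2.03 Å; here the forecast of 2.15 Å for C3-C6 is 0.12 Å longer than the calculated value and counts as a hit. The vibration that carries the system across the saddle point is a single imaginary frequency of 505i cm-1.

The height of the saddle point needs a convention: unless something else is named, an energy here is an electronic energy at B3LYP-D3(BJ)/def2-SVP in the gas phase, and a barrier is counted from the separated molecules. Split into the contributions of the two molecules, the 22.8 kcal/mol of electronic energy to distort partner A, the 16.9 kcal/mol of electronic energy to distort partner B and the electronic interaction energy of -25.9 kcal/mol between them add up to the barrier of 13.8 kcal/mol in electronic energy above the separated molecules at B3LYP-D3(BJ)/def2-SVP in the gas phase. Against that number, the blind forecast of 16.0 kcal/mol for the barrier in electronic energy above the separated molecules at B3LYP-D3(BJ)/def2-SVP in the gas phase lies 2.2 kcal/mol over the calculated value.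

There remains the place of the saddle point between the two ends of the path, which is read from bond orders; charges are IAO charges and bond orders are Wiberg bond orders in the IAO basis. In these terms C7-C4 stands at 42% of its change in bond order at the transition state, and C3-C6 stands at 52% of its change in bond order. The calculation further finds that on average the two forming bonds stand at 47% of their change in bond order. On the position, the blind forecast that the transition state would be central holds: the transition state is central.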